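`C[CH:2]([CH:8]=O)[CH:4](N)[CH:6](C)C`

The aldehyde carbon C8 hangs on C2 and the amino group sits on the neighbouring carbon C4 in this one step: `C[CH:2]([CH:8]=O)[CH:4](N)[CH:6](C)C>>C/[CH:2]=[CH:4]\N.C[CH:6](C)[CH:8]=O`. The steps of its class are taken from two public data sets and computed anew: those in which the same pattern of bonds between the same elements forms, breaks and changes in order.

The reactant is an open-chain amino aldehyde, and the four reacting atoms are carbons joined in a row, C8, C2, C4, C6. C8 carries its oxygen and one hydrogen. C2 carries a methyl group and one hydrogen besides its bonds to C8 and C4. C4 carries the amino group and one hydrogen. C6 carries two methyl groups and one hydrogen. C2 and C6 stand on either side of C4, and in the reactant C8 is bonded to C2 and has no bond to C6. No formal charge is drawn on any atom of the reactant or of the products.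

Two bonds break in this step, C2-C8 and C4-C6, and one new bond forms, C6-C8. C4-C2 rises to a double bond. At the saddle point C2, C4, C6 and C8 form a ring of four atoms. The carbon-oxygen double bond, the carbon-nitrogen bond at C4 and every bond to hydrogen stand as drawn on both sides of the reaction.

One molecule gives two. The aldehyde group now stands on C6, beside its two methyl groups, in isobutyraldehyde, `CC(C)C=O`. The other product, `C/[CH:2]=[CH:4]\N`, is an enamine: the new double bond joins C2, with its methyl group, to C4, with its amino group, and the drawn structure has those two groups on the same side of it.

Counted from the minimum at the reactant end of the path: electronic energies, gas phase, geometries from B3LYP-D3(BJ)/def2-SVP throughout. Between B3LYP/def2-SVP and B3LYP-D3(BJ)/def2-SVP this step's barrier moves by -0.7 kcal/mol: from 68.8 kcal/mol to 68.1 kcal/mol. That move has a median of -0.5 kcal/mol in its class (413 steps computed alike) and runs from -1.3 kcal/mol to +0.1 kcal/mol in eight of ten: this step lies inside that span. Between B3LYP/def2-SVP and B3LYP-D3(BJ)/def2-SVP the class's median move is small, -0.5 kcal/mol: on a next step of this class computed alike it is the allowance that counts: 0.8 kcal/mol around the barrier at B3LYP/def2-SVP with the median added, as in eight of ten or more of these steps. This step's own sum, 68.3 kcal/mol, misses its barrier at B3LYP-D3(BJ)/def2-SVP by 0.2 kcal/mol: within the allowance; with nothing added the two barriers lie 0.7 kcal/mol apart; this step is itself among the 413 steps counted.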